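Two bonds have to change in `O[O-:8].C=C[CH2:9][F:1]>>C=C[CH2:9][O:8]O.[F-:1]`. O8-C9 forms and C9-F1 breaks. O8 is the anionic oxygen of `[O-:8]O`; C9 is the methylene carbon of `C=C[CH2:9][F:1]`, joined on one side to F1 and on the other to the vinyl group. The products as drawn are `C=C[CH2:9][O:8]O` and `[F-:1]`, so the formal negative charge passes from O8 to F1. All this can be read from the structures. How high is the saddle point between the two sides? And what has to be fixed before any single number can be called the barrier?

A convention has to be known at the outset: what follows is electronic energy at ωB97M-V/def2-TZVP on geometries from B3LYP-D3(BJ)/ma-def2-SVP (with p functions on hydrogen) in a conductor-like polarizable continuum model of acetonitrile wherever nothing else is named, with each barrier counted from the separated molecules; the geometries were optimised in that medium too. Under that convention the calculation gives a barrier in electronic energy above the separated molecules at ωB97M-V/def2-TZVP//B3LYP-D3(BJ)/ma-def2-SVP (with p functions on hydrogen) in a conductor-like polarizable continuum model of acetonitrile that comes to 10.9 kcal/mol.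

What does the kind of energy do to this number? Take the vibrational ground state into the count, and the result is a barrier in electronic energy with zero-point energy above the separated molecules at ωB97M-V/def2-TZVP//B3LYP-D3(BJ)/ma-def2-SVP (with p functions on hydrogen) in a conductor-like polarizable continuum model of acetonitrile that comes to 11.4 kcal/mol. The thermal step comes next, and with it a barrier in enthalpy above the separated molecules at ωB97M-V/def2-TZVP//B3LYP-D3(BJ)/ma-def2-SVP (with p functions on hydrogen) in a conductor-like polarizable continuum model of acetonitrile that comes to 11.0 kcal/mol. Then the question is what free energy does, and here the computed value is a barrier in free energy (harmonic, 1 atm) above the separated molecules at ωB97M-V/def2-TZVP//B3LYP-D3(BJ)/ma-def2-SVP (with p functions on hydrogen) in a conductor-like polarizable continuum model of acetonitrile that comes to 22.1 kcal/mol. Does the handling of the soft vibrations matter? With them treated separately the same saddle point shows a barrier in free energy (low modes after Grimme, 1 atm) above the separated molecules at ωB97M-V/def2-TZVP//B3LYP-D3(BJ)/ma-def2-SVP (with p functions on hydrogen) in a conductor-like polarizable continuum model of acetonitrile that comes to 22.2 kcal/mol.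

One choice remains inside the free energy itself. The standard state is the reference concentration or pressure at which every species is taken to be present, and for dissolved species the customary reference is a molar concentration in place of the pressure of an ideal gas. At that reference one finds a barrier in free energy (harmonic, 1 M) above the separated molecules at ωB97M-V/def2-TZVP//B3LYP-D3(BJ)/ma-def2-SVP (with p functions on hydrogen) in a conductor-like polarizable continuum model of acetonitrile that comes to 20.2 kcal/mol. For the geometry level alone, going from electronic energy to free energy (harmonic, 1 M) at B3LYP-D3(BJ)/ma-def2-SVP (with p functions on hydrogen) in a conductor-like polarizable continuum model of acetonitrile raises the barrier, counted from the separated molecules, by 9.2 kcal/mol.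

Now the starting point of the count. Anion and allyl fluoride can meet in a complex ahead of the saddle point; what is the climb from there? Measured from that complex, the step has a barrier in electronic energy above the complex of the two partners at ωB97M-V/def2-TZVP//B3LYP-D3(BJ)/ma-def2-SVP (with p functions on hydrogen) in a conductor-like polarizable continuum model of acetonitrile that comes to 14.0 kcal/mol. In free energy at the molar reference the same zero leads to a barrier in free energy (harmonic, 1 M) above the complex of the two partners at ωB97M-V/def2-TZVP//B3LYP-D3(BJ)/ma-def2-SVP (with p functions on hydrogen) in a conductor-like polarizable continuum model of acetonitrile that comes to 16.7 kcal/mol. How far apart do the two zeros lie at the level of the geometries? There, counted from the complex of the two partners the barrier in electronic energy at B3LYP-D3(BJ)/ma-def2-SVP (with p functions on hydrogen) in a conductor-like polarizable continuum model of acetonitrile is 2.2 kcal/mol higher than counted from the separated molecules. One caution: in a basis of this size each partner borrows the other's basis functions once the two are close, which lowers the complex and the transition state by a few kcal/mol against the separated molecules (basis-set superposition).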